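`C[Si](C)(C)C[C:7]#[N+:1][CH-:8]/[CH:6]=[CH:3]\[CH3:5]`

Notes to self on this one. The nitrile carbon C7 carries a trimethylsilylmethyl group and no hydrogen, and it is triply bonded to N1. N1 bears the formal plus charge; its other neighbour, C8, bears the formal minus charge and one hydrogen. C8 is joined to C6, C6 is double-bonded to C3, and C3 carries the methyl carbon C5, which holds H5. Drawn out with labels, the step is `C[Si](C)(C)C[C:7]#[N+:1][CH-:8]/[CH:6]=[CH:3]\[CH3:5]>>C[Si](C)(C)C/[CH:7]=[N:1]/[CH:8]=[CH:6]\[CH:3]=[CH2:5]`. As drawn, from left to right, this step is a [1,6] shift of hydrogen from a methyl group, cis to the dipole on the far carbon of the vinyl group, to the nitrile carbon of a C-vinyl nitrile ylide, giving a 2-azatriene.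

H5 passes from C5 to C7: the H5-C5 bond breaks and the H5-C7 bond forms. C5-C3 rises to a double bond, which makes C5 a methylene end in the product. C3-C6 drops to a single bond. C6-C8 rises to a double bond, drawn cis, with N1 and C3 on the same side. The triple bond at C7 is a double bond in the product, where C7 bears the former H5 beside the trimethylsilylmethyl group. The product carries no formal charges.

One level serves throughout, B3LYP-D3(BJ)/def2-SVP, and the energies are electronic; every structure stays as optimised in the gas phase; a solvent model changes the energy alone; every barrier is taken from the reactant at its lowest located minimum. For this step the calculation gives a barrier of 11.5 kcal/mol in the gas phase and of 12.1 kcal/mol in a conductor-like polarizable continuum model of toluene; the shift with the change of medium is +0.6 kcal/mol. Looking at all 166 counted steps of this class, the median of the shifts is +0.6 kcal/mol, and +0.4 kcal/mol to +0.8 kcal/mol is the span of eight in ten; this step belongs to those counted and lies within that span. As for a further step of this class, the barrier in the gas phase plus 0.6 kcal/mol serves as the estimate of the one in the conductor-like model of toluene; that estimate has a margin of 0.2 kcal/mol (so far does the span reach from its median); the margin takes up the spread of the shift: how near a continuum model comes to a real solvent is another matter. For the step at hand, 11.5 kcal/mol plus 0.6 kcal/mol gives 12.1 kcal/mol, the very value computed in the conductor-like model of toluene, to the tenth; with nothing added the gap would be 0.6 kcal/mol.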